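`Clc1ccccc1CC[S@H+:4][SiH2-:1]`

The sulfur atom S4 carries three groups as drawn: the hydrogen H4, the silicon atom Si1, and a two-carbon chain that ends on a benzene ring. The ring holds a chlorine atom on the carbon next to the one that bears the chain. S4 bears a formal positive charge. Its neighbour Si1 carries two hydrogens and a formal negative charge, which places the two opposite charges on directly bonded atoms. The ring and the chlorine atom lie outside the bonds that are drawn as changing.

The reaction as drawn is `Clc1ccccc1CC[S@H+:4][SiH2-:1]>>Clc1ccccc1CC[S:4][SiH3:1]`. On the right-hand side the former H4 sits on Si1, which now carries three hydrogens, and both formal charges are gone. S4 is left with two neighbours, Si1 and the carbon chain. Read from the drawing, one bond forms and one bond breaks: Si1-H4 forms, and S4-H4 breaks. H4 is the one atom that changes its partner, and the link between silicon and sulfur is drawn on both sides. The step drawn here, read from left to right, is a shift of a hydrogen from sulfur to silicon in the Lewis adduct of a silylene with a single thiol molecule, the second half of the insertion into the S-H bond, computed in the gas phase.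

The path of this shift can be followed through H4 and its two neighbours, with energy and bond order as the two measures. Unless something else is named, an energy here is an electronic energy at B3LYP-D3(BJ)/def2-SVP in the gas phase and a barrier is counted from the minimum at the reactant end of the path. The charges are IAO charges and the bond orders are of Wiberg's kind, in the IAO basis. The bonds to look at are Si1-H4, drawn only on the right, and S4-H4, drawn only on the left. At 10% of the stretch of the path in which the bonds change, the electronic energy at B3LYP-D3(BJ)/def2-SVP in the gas phase is 9.4 kcal/mol above the minimum at the reactant end of the path, with Si1-H4 at 2.18 Å (bond order 0.08), S4-H4 at 1.37 Å (0.89). The same two bonds, Si1-H4 and S4-H4, are the ones to read at the next point. At 59% of that stretch the energy is 14.3 kcal/mol, with Si1-H4 at 1.67 Å (bond order 0.52), S4-H4 at 1.62 Å (0.45). From the point at 59% of that stretch the energy has 58.1 kcal/mol yet to fall to the minimum at the product end of the path. The calculation gives a -43.8 kcal/mol reaction energy in electronic energy between the minima at the two ends of the path at B3LYP-D3(BJ)/def2-SVP in the gas phase.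

How high is the barrier that H4 has to pass on its way from S4 to Si1? The shift has a 14.3 kcal/mol barrier in electronic energy above the minimum at the reactant end of the path at B3LYP-D3(BJ)/def2-SVP in the gas phase. Beside this stands an 18.1 kcal/mol barrier in electronic energy above the minimum at the reactant end of the path at ωB97M-V/def2-TZVP//B3LYP-D3(BJ)/def2-SVP in the gas phase.

Where on the path does the transition state lie? The two forming and breaking bonds have made 56% of their change in bond order at the transition state, on average: by that measure (under 40% early, over 60% late) it is central; where it lies on the way, in per cent of the stretch, is another measure. On the stretch itself, 59% of the stretch of the path in which the bonds change lies before the transition state. The path runs in one stage.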